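Reactant end, every bond still as drawn. The step: `C=[C:6]1C[C:3](O)=[C:5](C)[O:7]1>>C=[C:6]1C[C:3]1(O)[C:5](C)=[O:7]`. On the left sits a five-membered ring made of O7, C6, an unlabelled methylene carbon, C3 and C5. O7 is the ring oxygen, bonded to both C5 and C6. C6 also carries an exocyclic methylene group, C3 a hydroxyl group and C5 a methyl group, and C3-C5 is the ring's double bond. The exocyclic double bond on C6 is drawn on both sides.

On the right the ring has three members: C3, C6 and the same methylene carbon. C3 keeps its hydroxyl group and its bond to the methylene carbon, and it now holds an acetyl group, which is C5 with its methyl group and O7. The oxygen has left the ring.

Comparing the two drawings gives the list of bonds. C3-C6 forms. C6-O7 breaks. C5-O7 rises to a double bond. C3-C5 drops to a single bond. So C6 gives up O7 and takes C3 in its place.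

Two conventions for these notes. Bond orders are Wiberg bond orders in the IAO basis. The level is B3LYP-D3(BJ)/def2-SVP in the gas phase and the energies are given in electronic energy, unless something else is named; a barrier is counted from the minimum at the reactant end of the path.

Look at C6 and its two partners, C3 and O7: 3% into the stretch of the path in which the bonds change, the electronic energy at B3LYP-D3(BJ)/def2-SVP in the gas phase stands at 20.5 kcal/mol above the minimum at the reactant end of the path; C3-C6 is 2.22 Å long (bond order 0.02), C6-O7 is 1.53 Å long (0.91).

Where does the transition state lie? The transition state lies at 50% of the stretch of the path in which the bonds change. For the climb to that saddle point the calculation finds a barrier in electronic energy above the minimum at the reactant end of the path at B3LYP-D3(BJ)/def2-SVP in the gas phase that comes to 66.7 kcal/mol. Right beside it stands a barrier in electronic energy above the minimum at the reactant end of the path at ωB97M-V/def2-TZVP//B3LYP-D3(BJ)/def2-SVP in the gas phase that comes to 71.2 kcal/mol.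

Which of C3-C6 and C6-O7 has come further at that saddle point? At the transition state, C6-O7 is further along than C3-C6. And how far along is the transition state by bond order? The two forming and breaking bonds have made 55% of their change in bond order at the transition state, on average: by that measure (under 40% early, over 60% late) it is central; where it lies on the way, in per cent of the stretch, is another measure.

Do C3-C6 and C6-O7 change together or one after the other? Along the path C6-O7 changes before C3-C6. Take C6-O7 alone: C6-O7 is half changed at 35% of the stretch of the path in which the bonds change. Then C3-C6: C3-C6 is half changed at 63% of that stretch. Along the path the bonds change in one stage.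

Back to C6, C3 and O7: 100% into the stretch of the path in which the bonds change, the electronic energy at B3LYP-D3(BJ)/def2-SVP in the gas phase stands at 37.1 kcal/mol above the minimum at the reactant end of the path; C3-C6 is 1.63 Å long (bond order 0.85), C6-O7 is 2.61 Å long (0.03). The point at 100% of that stretch is not the path's end: its energy stands 18.1 kcal/mol above the minimum at the product end of the path. The step has a reaction energy in electronic energy between the minima at the two ends of the path at B3LYP-D3(BJ)/def2-SVP in the gas phase that comes to 19.0 kcal/mol.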